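In `C[O:2][C:5][CH3:3]>>C[O:2][CH:5]=[CH2:3]`, the bond H3-C3 has to break and the bond H3-C5 has to form. The step drawn here, read from left to right, is a 1,2-shift of hydrogen in a singlet carbene. On the left, C5 carries two neighbours, O2 and C3, and no hydrogen, while C3 carries three hydrogens, H3 among them. On the right, C5 carries O2, C3 and the former H3, and C3 keeps two hydrogens. The methyl group stays on O2 in both drawings. C3-C5 rises to a double bond. One hydrogen thus travels between two neighbouring carbon atoms.

How high is the saddle point that separates these two structures? Is that height a single number, or does it depend on how the energy of the same geometries is evaluated? How far does it move when the method of evaluation changes, and how far when a continuum replaces the empty space around the molecule? Where does the step end in energy?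

Any barrier needs a stated convention. For the numbers that come next, barriers are counted from the reactant at its lowest located minimum; unless something else is named they are given in electronic energy, in the gas phase, at ωB97M-V/def2-TZVP//B3LYP-D3(BJ)/def2-SVP. The saddle point between the two structures has a barrier in electronic energy above the reactant at its lowest located minimum at ωB97M-V/def2-TZVP//B3LYP-D3(BJ)/def2-SVP in the gas phase that comes to 23.3 kcal/mol.

That figure is one of several. The geometries can stay untouched while the energy is evaluated anew. Keeping the structures of the saddle point and of the minima on both sides as B3LYP-D3(BJ)/def2-SVP gave them, the barrier in electronic energy above the reactant at its lowest located minimum in the gas phase is 22.1 kcal/mol at B3LYP-D3(BJ)/def2-SVP, 24.4 kcal/mol at M06-2X/6-31G(d), 22.1 kcal/mol at ωB97X-D/def2-SVP, 23.3 kcal/mol at ωB97X-D/def2-TZVP and 23.3 kcal/mol at ωB97M-V/def2-TZVP.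

Each of these values can also be read against the level that produced the geometries. In electronic energy in the gas phase, the change from B3LYP-D3(BJ)/def2-SVP to M06-2X/6-31G(d)//B3LYP-D3(BJ)/def2-SVP raises the barrier, counted from the reactant at its lowest located minimum, by 2.3 kcal/mol. Next, in electronic energy in the gas phase, the change from B3LYP-D3(BJ)/def2-SVP to ωB97X-D/def2-SVP//B3LYP-D3(BJ)/def2-SVP moves the barrier, counted from the reactant at its lowest located minimum, by 0.0 kcal/mol, which counts as about the same. Then, in electronic energy in the gas phase, the change from B3LYP-D3(BJ)/def2-SVP to ωB97X-D/def2-TZVP//B3LYP-D3(BJ)/def2-SVP raises the barrier, counted from the reactant at its lowest located minimum, by 1.2 kcal/mol.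

The medium remains. What does a continuum around the molecule do to the same barrier? Two solvents appear, each in two continuum models. Going from the gas phase to a conductor-like polarizable continuum model of acetonitrile at B3LYP-D3(BJ)/def2-SVP, in electronic energy, moves the barrier, counted from the reactant at its lowest located minimum, by 0.9 kcal/mol, which counts as about the same. Next, going from the gas phase to the SMD (solvation model based on density) continuum model of acetonitrile at B3LYP-D3(BJ)/def2-SVP, in electronic energy, moves the barrier, counted from the reactant at its lowest located minimum, by 0.7 kcal/mol, which counts as about the same. The same pair of models is then applied to the second solvent. Going from the gas phase to a conductor-like polarizable continuum model of toluene at B3LYP-D3(BJ)/def2-SVP, in electronic energy, moves the barrier, counted from the reactant at its lowest located minimum, by 0.5 kcal/mol, which counts as about the same. Then, going from the gas phase to the SMD (solvation model based on density) continuum model of toluene at B3LYP-D3(BJ)/def2-SVP, in electronic energy, moves the barrier, counted from the reactant at its lowest located minimum, by 0.1 kcal/mol, which counts as about the same.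

What remains is where the step leads: the structure `[CH2:3]=[CH:5][O:2]C`, in which C5 carries the former H3. The step has a -50.0 kcal/mol reaction energy in electronic energy between the minima at the two ends of the path at B3LYP-D3(BJ)/def2-SVP in the gas phase. The path ends with a -46.8 kcal/mol reaction energy in electronic energy between the minima at the two ends of the path at ωB97M-V/def2-TZVP//B3LYP-D3(BJ)/def2-SVP in the gas phase.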